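The four ring atoms of `C[C@:7]1(c2ccc([N+](=O)[O-])cc2)[CH2:2][C:6](=O)[O:3]1` are C7, C2, C6 and O3. C7 carries a methyl group and a phenyl ring with a nitro group para to the point of attachment, and it bears no hydrogen. It is also the one stereocentre of the molecule, drawn with a defined configuration. On one side of C7 stands C2, a methylene carbon with two hydrogens and no other substituent. On the other side stands O3, the ring oxygen, bonded to C7 and C6 alone. C6 lies between C2 and O3, carries the exocyclic carbonyl oxygen and bears no hydrogen, and with O3 it makes up the ring's ester group. The nitro group is attached to the phenyl ring and to no ring atom of the lactone; its nitrogen has a formal positive charge, one of its oxygens a formal negative charge, and the molecule as a whole is neutral.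

The reaction as drawn is `C[C@:7]1(c2ccc([N+](=O)[O-])cc2)[CH2:2][C:6](=O)[O:3]1>>C[C:7](c1ccc([N+](=O)[O-])cc1)=[CH2:2].O=[C:6]=[O:3]`. The step drawn here, read from left to right, is a loss of carbon dioxide from a beta-lactone ([2+2] cycloreversion to an alkene).

Two bonds of the ring break, C2-C6 and C7-O3, and one molecule becomes two. C2-C7 rises to a double bond, and O3-C6 rises to a double bond. C7 now bears the methyl group, the nitrophenyl ring and a double bond to the methylene end C2, and the alkene has no stereocentre. C6 now bears two doubly bonded oxygens, O3 and the former carbonyl oxygen. No bond within the methyl group, the phenyl ring or the nitro group changes.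

Gas phase, electronic energies, barriers from the reactant at its lowest located minimum; the geometries come from B3LYP-D3(BJ)/def2-SVP. From B3LYP-D3(BJ)/def2-SVP to B3LYP-D3(BJ)/def2-TZVP this step's barrier goes from 33.7 kcal/mol to 30.2 kcal/mol: by -3.5 kcal/mol. Of its class 167 steps are computed alike: for them that move has a median of -3.1 kcal/mol, and eight of ten lie between -3.9 kcal/mol and -2.3 kcal/mol: this step lies inside that span. What to allow for on a next step of this class computed alike: 0.8 kcal/mol around the barrier at B3LYP-D3(BJ)/def2-SVP with the class's median added, as in eight of ten or more of these steps. On this step itself 33.7 kcal/mol with the median added gives 30.6 kcal/mol, 0.4 kcal/mol from the 30.2 kcal/mol at B3LYP-D3(BJ)/def2-TZVP: within that allowance; taken as it is, the barrier at B3LYP-D3(BJ)/def2-SVP misses that at B3LYP-D3(BJ)/def2-TZVP by 3.5 kcal/mol; this step is one of the 167 steps counted. B3LYP-D3(BJ)/def2-TZVP puts this step's barrier too low: on the same geometries ωB97M-V/def2-TZVP gives 39.4 kcal/mol.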